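`CO[C:8](=[O:1])[N-:6][N+:7]#[C:9]c1ccc(C(F)(F)F)cc1>>CO[c:8]1[o:1][c:9](-c2ccc(C(F)(F)F)cc2)[n:7][n:6]1`

`CO[C:8](=[O:1])[N-:6][N+:7]#[C:9]C[Si](C)(C)C>>CO[c:8]1[o:1][c:9](C[Si](C)(C)C)[n:7][n:6]1`

The two reactions shown share their class: either one, taken from left to right as drawn, is a ring closure of an N-acyl nitrile imine to a 1,3,4-oxadiazole.

The single change between the two reactions is the group on C9: a 4-(trifluoromethyl)phenyl group in the 4-(trifluoromethyl)phenyl member, a (trimethylsilyl)methyl group in the (trimethylsilyl)methyl member. On the left-hand side of each reaction stands one open-chain molecule. C8 carries a methoxy group, is double-bonded to O1 and is single-bonded to N6. N6 bears the formal minus charge and is bonded to N7, which bears the formal plus charge and is triply bonded to C9. On the right-hand side of each reaction stands one neutral molecule with a five-membered ring. Its ring atoms run O1, C8, N6, N7, C9 and back to O1.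

New on the right is the C9-O1 bond, which closes the ring. No bond breaks as drawn. Writing the ring with localised double bonds, C8-O1 drops to a single bond, N6-C8 rises to a double bond, and C9-N7, triple on the left, is double on the right. Both formal charges are gone.

The changed group sits directly on C9, on both sides of each reaction, and C9 is an atom whose bonds change. In the 4-(trifluoromethyl)phenyl member, a carbon of the phenyl ring is the atom bonded to C9, and the trifluoromethyl group stands para to that carbon, away from the atoms whose bonds change. In the (trimethylsilyl)methyl member, a methylene carbon is the atom bonded to C9, and the silicon is bonded to that methylene carbon.

What is compared throughout is the reaction energy at B3LYP-D3(BJ)/def2-SVP in the gas phase; two reaction energies within 1.0 kcal/mol of each other are too close to call; otherwise the more negative one is named as the lower; the structures of reactants and products were optimised once, at B3LYP-D3(BJ)/def2-SVP, and their harmonic frequencies come from that level too; a reaction energy is, for both members, the difference between the reactant and the product, each at its lowest located minimum, left-hand side subtracted from right-hand side; each free energy is that of ideal gases at 1 atm and 298.15 K.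

In electronic energy, -24.8 kcal/mol is computed as the reaction energy of the 4-(trifluoromethyl)phenyl member, -16.2 kcal/mol as that of the (trimethylsilyl)methyl member: the 4-(trifluoromethyl)phenyl member is lower in reaction energy by 8.6 kcal/mol.

The 4-(trifluoromethyl)phenyl member has a reaction energy of -21.0 kcal/mol in free energy, the (trimethylsilyl)methyl member one of -14.3 kcal/mol; the 4-(trifluoromethyl)phenyl member's reaction energy is the lower of the two, by 6.7 kcal/mol.

The (trimethylsilyl)methyl member's reaction energy less the 4-(trifluoromethyl)phenyl member's equals the energy of an exchange on paper, in which the (trimethylsilyl)methyl member's reaction runs forwards and the 4-(trifluoromethyl)phenyl member's backwards.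

On going from electronic energy to free energy the reaction energy of the 4-(trifluoromethyl)phenyl member shifts by +3.8 kcal/mol, the one of the (trimethylsilyl)methyl member by +1.9 kcal/mol; the difference was +8.6 kcal/mol and becomes +6.7 kcal/mol: a change of 1.9 kcal/mol.

The count for this class covers 56 pairs built from 53 reactions: 0.3 kcal/mol is the median size of a difference's change, 3.7 kcal/mol that of a reaction energy's shift; in eight pairs out of ten the change is 0.7 kcal/mol or less; ranking is possible in electronic energy for 30 pairs: in free energy the ranking comes out the same in 29, opposite in none, too close to call in 1; that count includes this pair.

Looking ahead to the next pair of this class, the difference in electronic energy is kept as the estimate in free energy, with 0.7 kcal/mol either way covering eight cases out of ten; the ranking is kept in 29 of 30 ranked pairs; single reaction energies are shifted at least twice as much, 3.7 kcal/mol against 0.3 kcal/mol in the median; the 0.7 kcal/mol reflects how the differences scatter, not how accurate the harmonic treatment is.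

This pair: a change of 1.9 kcal/mol in the difference, outside the 0.7 kcal/mol that covers eight pairs in ten; and the 4-(trifluoromethyl)phenyl member keeps the lower reaction energy from electronic energy to free energy.

How often such an estimate holds was counted on some computed cases of the class; for further cases it may hold less often.

The electronic reaction energies are better taken from ωB97M-V/def2-TZVP, which on the same geometries gives -34.9 kcal/mol for the 4-(trifluoromethyl)phenyl member and -25.2 kcal/mol for the (trimethylsilyl)methyl member.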